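The question is what transition state and what energy cost belong to the step `C[S:3]Cc1ccoc1.C[CH2:9][Br:5]>>C[S@@+:3](Cc1ccoc1)[CH2:9]C.[Br-:5]`.

On seeing the structures, one would expect the sulfur S3 to attack C9 from the back side and to displace Br5 as bromide. The step drawn here, read from left to right, is a bimolecular alkylation of a sulfide by an alkyl halide to a sulfonium salt. Partner A is `C[S:3]Cc1ccoc1`, which bears S3, and partner B is `C[CH2:9][Br:5]`, which bears Br5 and C9. As drawn, S3 carries a methyl group and a methylene group joined to a furan ring, while C9 carries a methyl group and Br5. S3-C9 forms and C9-Br5 breaks in the same step.

The forecaster judged that S3 would be an ordinary nucleophile because the furan ring lay too remote to help it. It expected the methyl group on C9 to raise the barrier slightly. The forecaster thought that bromide would ease the charge separation as a good leaving group. The forecaster reasoned that neutral reactants going to ions should let the polar continuum stabilise the developing charges strongly. The forecaster inferred its figure for the barrier from these points. The forecaster expected C9-Br5 to be stretched at the transition state and S3-C9 to be still long, and it expected the two stretches to be comparable. The forecaster concluded that this balance against an energy release in the polar medium would make the transition state central.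

Turning to the calculation, what follows is electronic energy at ωB97M-V/def2-TZVP on geometries from B3LYP-D3(BJ)/ma-def2-SVP (with p functions on hydrogen) in a conductor-like polarizable continuum model of acetonitrile wherever nothing else is named, with each barrier counted from the separated molecules; the geometries were optimised in that medium too. Two frontier pairings are open between the molecules, and the orbitals come first. Of these two, the gap from the HOMO of partner B to the LUMO of partner A at B3LYP-D3(BJ)/ma-def2-SVP (with p functions on hydrogen), 7.5 eV, is larger than the gap from the HOMO of partner A to the LUMO of partner B at B3LYP-D3(BJ)/ma-def2-SVP (with p functions on hydrogen), 5.8 eV.

The geometry of the saddle point is next, taken bond by bond. The breaking bond starts at a C9-Br5 distance of 1.99 Å at the reactant end of the path and stands at a C9-Br5 distance of 2.57 Å at the transition state. The forecast of 2.50 Å for C9-Br5 came out 0.07 Å too short, which counts as a hit. The forming bond ends at an S3-C9 distance of 1.83 Å at the product end of the path; at the saddle point the computed structure has an S3-C9 distance of 2.51 Å at the transition state. The forecast of 2.45 Å for S3-C9 came out 0.06 Å too short, which counts as a hit.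

What remains of the structural question is where the saddle point stands between the two ends of the path. Along the path the bonds change in one stage. Bond orders are Wiberg bond orders in the IAO basis and charges are IAO charges, at B3LYP-D3(BJ)/ma-def2-SVP (with p functions on hydrogen). The optimised saddle point carries an S3-C9 bond order of 0.38 at the transition state and a C9-Br5 bond order of 0.42. In terms of progress, S3-C9 stands at 39% of its change in bond order, and C9-Br5 stands at 56% of its change in bond order. On average the two forming and breaking bonds stand at 48% of their change in bond order. As to the position of the saddle point, the blind forecast that the transition state would be central holds: the saddle point is central.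

The charges on the two end atoms can be read in the same way. S3 starts with a charge of 0.03 e on S3 at the reactant end of the path and carries a charge of 0.25 e on S3 at the transition state. Br5 starts with a charge of -0.15 e on Br5 at the reactant end of the path and carries a charge of -0.66 e on Br5 at the transition state. Counted over whole molecules, partner A has given up 0.31 e of charge at the transition state, and partner B has taken up 0.31 e of charge at the transition state.

The energies remain, beginning with what it costs to deform each molecule into its shape at the saddle point. On that cost, the electronic distortion energy of partner A at B3LYP-D3(BJ)/ma-def2-SVP (with p functions on hydrogen) in a conductor-like polarizable continuum model of acetonitrile, 0.5 kcal/mol, is smaller than that of partner B, 22.3 kcal/mol. The two deformed molecules then meet with an electronic interaction energy of -11.3 kcal/mol between the two distorted partners at the transition state at B3LYP-D3(BJ)/ma-def2-SVP (with p functions on hydrogen) in a conductor-like polarizable continuum model of acetonitrile. The climb at the functional used for the geometries comes out as an 11.4 kcal/mol barrier in electronic energy above the separated molecules at B3LYP-D3(BJ)/ma-def2-SVP (with p functions on hydrogen) in a conductor-like polarizable continuum model of acetonitrile. The step as a whole comes with a reaction energy in electronic energy between the separate, relaxed molecules of the two sides at ωB97M-V/def2-TZVP//B3LYP-D3(BJ)/ma-def2-SVP (with p functions on hydrogen) in a conductor-like polarizable continuum model of acetonitrile that comes to -7.1 kcal/mol. The answer to the question of cost is an 18.3 kcal/mol barrier in electronic energy above the separated molecules at ωB97M-V/def2-TZVP//B3LYP-D3(BJ)/ma-def2-SVP (with p functions on hydrogen) in a conductor-like polarizable continuum model of acetonitrile. The blind forecast of 23.0 kcal/mol for the barrier in electronic energy above the separated molecules at ωB97M-V/def2-TZVP//B3LYP-D3(BJ)/ma-def2-SVP (with p functions on hydrogen) in a conductor-like polarizable continuum model of acetonitrile came out 4.7 kcal/mol too high.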